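`[RhH:4]<-1(<-[C-:1]#[O+])(<-[CH2:3]=[CH:2]1[C@](CBr)(CCC=C(C)C)Cl)(<-[P](C(C)C)(C(C)C)C(C)C)<-[C-]#[O+]`

Next to the metal sits the alkene C2-C3. C3 is a bare terminal methylene, and C2 carries one hydrogen plus a fully substituted carbon with a chlorine, a bromomethyl group and a chain that ends in a second alkene bearing two methyl groups. The step, start to end, reads `[RhH:4]<-1(<-[C-:1]#[O+])(<-[CH2:3]=[CH:2]1[C@](CBr)(CCC=C(C)C)Cl)(<-[P](C(C)C)(C(C)C)C(C)C)<-[C-]#[O+]>>[Rh:4]([C@H:2]([CH3:3])[C@@](Cl)(CCC=C(C)C)CBr)(<-[C-:1]#[O+])(<-[P](C(C)C)(C(C)C)C(C)C)<-[C-]#[O+]`. The neural network potential OrbMol v2 yielded the energies and geometries. An arrow in the drawing shows a ligand atom that lends electrons to the metal, and arrows from neighbouring carbons stand for one side-on hold. At the start Rh4 bears triisopropylphosphine and two carbon monoxide ligands. The hydride H4 and the side-on alkene complete the set around the metal. The drawing shows an insertion of an alkene into a rhodium-hydrogen bond that gives the branched alkyl. In the drawing C3-H4 forms while Rh4-H4 and Rh4-C3 break. Read across the drawing, C3 ends as a methyl group on C2, C2 stays on Rh4, and the alkyl takes the place of hydride and alkene beside the same phosphine and carbonyls. The far alkene in the chain stays off the metal at both ends.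

The drawing leaves the path open. Does the alkene start lined up with the hydrogen, or does it have to swing round first? At the start the alkene lies across the line from Rh4 to H4, so its turn is part of the climb. How far has the hydrogen travelled at the top of the climb? At the transition state C3-H4 is 1.62 Å, after the step 1.09 Å. Rh4-H4 passes from 1.55 Å before the step to 1.61 Å at the saddle. And how does the metal keep hold of the carbons meanwhile? Rh4-C3 is 2.23 Å at the saddle point, and Rh4-C2 reads 2.13 Å in the transition state. C2-C3 runs from 1.40 Å before the step to 1.43 Å at the transition state and to 1.53 Å after the step. What does the geometry around the moving hydrogen look like? The angle Rh4-H4-C3 measures 87° at the transition state, and the angle C2-Rh4-H4 measures 77° at the saddle. What happens to the carbonyl at C1 along the way? Rh4-C1 reads 1.96 Å at the saddle point, against 1.93 Å before the step and 1.88 Å after the step.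

How much does all this cost, and where does it end? OrbMol v2 was fitted to ωB97M-V/def2-TZVPD, and a small network taught at that level on like steps corrected its electronic energies. Electronic energies contain no zero-point energy, and a hydrogen moves in this step. Barriers count from the starting minimum, in gas-phase electronic energy. The step has to clear a barrier of 12.9 kcal/mol. A single initial conformer stands behind the barrier. The step ends 6.5 kcal/mol below its start, and the alkyl faces a barrier of 19.4 kcal/mol for the way back. Did other arrangements around the metal enter the count? Forms with the ligands rearranged were not computed.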